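Two molecules stand on the left, a small alcohol and an aldehyde with an aryl group one carbon away from its carbonyl carbon: `[CH3:3][OH:4].N#Cc1ccc(C[CH:6]=[O:1])cc1>>[CH2:3]=[O:4].N#Cc1ccc(C[CH2:6][OH:1])cc1`. The step drawn here, read from left to right, is an uncatalysed transfer of two hydrogens from an alcohol to a carbonyl group.

The alcohol is methanol, `[CH3:3][OH:4]`. Its carbon, C3, carries three hydrogens, H3 among them, and the hydroxyl oxygen O4, which bears H4. The aldehyde is `N#Cc1ccc(C[CH:6]=[O:1])cc1`. Its carbonyl carbon, C6, carries one hydrogen, the double bond to O1 and a methylene group. That methylene group joins C6 to a benzene ring, and the ring has a cyano group in the para position.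

Four bonds to hydrogen are involved. H3-C3 breaks and H3-C6 forms, which links carbon to carbon through H3. O4-H4 breaks and H4-O1 forms, which links oxygen to oxygen through H4. C3-O4 rises to a double bond, and C6-O1 drops to a single bond. The products are formaldehyde, `[CH2:3]=[O:4]`, and the primary alcohol `N#Cc1ccc(C[CH2:6][OH:1])cc1`, in which C6 now bears the former H3 and O1 now bears the former H4.

B3LYP-D3(BJ)/def2-SVP, gas phase, for energies, geometries and harmonic frequencies alike; in this class two molecules meet at the saddle point, and both barriers count from the separated molecules. To the electronic barrier is added the change in zero-point energy, the energy that a molecule's vibrations keep even at absolute zero. -1.9 kcal/mol: that is the correction of this step, whose barrier is 19.7 kcal/mol in electronic energy and 17.8 kcal/mol with zero-point energy. 131 of this class's steps give a median correction of -2.4 kcal/mol; their middle four fifths span -2.9 kcal/mol to -2.0 kcal/mol; the step told here lies over that range. A margin of 0.5 kcal/mol around the electronic barrier less 2.4 kcal/mol took in at least four in five of these steps: keep it for a further step. For this step the median correction gives 17.3 kcal/mol, the computed barrier 17.8 kcal/mol: a gap of 0.5 kcal/mol, inside the margin; the margin is the longer of that range's two sides from the median, so a step beyond the end nearer the median can still lie inside it. B3LYP-D3(BJ)/def2-SVP puts this step's electronic barrier too low: on the same geometries ωB97M-V/def2-TZVP gives 29.3 kcal/mol.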